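In `CC(C)C/[N:7]=[CH:5]/[CH:6]=[N+:4]=[N-:3]>>CC(C)C[n:7]1[cH:5][cH:6][n:4][n:3]1`, the one bond to be made is N7-N3, and the drawing marks none to be broken. As drawn, from left to right, this step is a ring closure of an alpha-diazoimine to a 1,2,3-triazole. The reactant is an open chain. N7 is the imine nitrogen: it carries the isobutyl group and is doubly bonded to C5. C5 bears one hydrogen and is singly bonded to C6, which also bears one hydrogen and is the carbon of the diazo group. In that group, N4 carries the formal positive charge and the terminal atom N3 the formal negative charge. In the product, the new N7-N3 bond closes a five-membered ring of N7, C5, C6, N4 and N3. N7-C5 and C6-N4 drop to single bonds and C5-C6 rises to a double bond. N7 now bears C5, N3 and the isobutyl group, and N3, bonded to N7 and N4, carries no formal charge. The geometries come from B3LYP-D3(BJ)/def2-SVP; the barriers, electronic energies in the gas phase, count from the reactant at its lowest located minimum. This step's barrier is 11.7 kcal/mol at M06-2X/def2-TZVP and 9.3 kcal/mol at ωB97M-V/def2-TZVP: it moves by -2.4 kcal/mol. The median move among 92 steps of its class computed alike is -2.4 kcal/mol; eight of ten moves range from -3.0 kcal/mol to -2.0 kcal/mol: this step lies inside that span. For a next step computed alike expect the barrier at ωB97M-V/def2-TZVP within 0.6 kcal/mol of its barrier at M06-2X/def2-TZVP plus the class's median: of the steps counted, eight of ten or more bear that out. Before anything is added, this step's two barriers stand 2.4 kcal/mol apart; the class's median added gives a sum of 9.3 kcal/mol, 0.0 kcal/mol away: within the allowance. This step belongs to the 92 steps counted.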